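`c1csc([C:8]#[N+:4][O-:5])c1.Br[CH:1]=[CH2:2]`

Trust nothing yet, and start with the ring of five atoms in which the bonds change: C8, N4 and O5 from one molecule, C1 and C2 from the other. The reaction as drawn is `c1csc([C:8]#[N+:4][O-:5])c1.Br[CH:1]=[CH2:2]>>Br[C@@H:1]1[C:8](c2cccs2)=[N:4][O:5][CH2:2]1`. The step drawn here, read from left to right, is a 1,3-dipolar cycloaddition of a nitrile oxide to an alkene.

Read the left side with care. In `[O-:5][N+:4]#[C:8]c1cccs1`, C8 carries the thiophene ring and is drawn triple-bonded to N4. N4 bears a formal positive charge, and O5, at the end of the chain, bears a formal negative one. In `[CH2:2]=[CH:1]Br`, C1 carries the bromine, C2 is the methylene end, and a double bond joins the two.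

Now the right side. Two bonds form: C8-C1 and O5-C2. The new ring runs from C1 to C8, on to N4, O5 and C2, and back to C1. C1-C2 drops to a single bond. C8-N4 is drawn double on the right and triple on the left. O5-N4 is drawn single on both sides. N4 and O5 carry no formal charge in the product as drawn, and the bromine stays on C1.

Distances and energies lie outside any drawing, and a sceptic asks for both. The charges are IAO charges and the bond orders are of Wiberg's kind, in the IAO basis. What follows is electronic energy at B3LYP-D3(BJ)/def2-SVP in the gas phase, with each barrier counted from the complex of the two partners, wherever nothing else is named.

Take the two pairs of atoms that must meet, C8 with C1 and O5 with C2: how far apart are they at a point on the way up? At 24% of the stretch of the path in which the bonds change, the electronic energy at B3LYP-D3(BJ)/def2-SVP in the gas phase is 14.4 kcal/mol above the complex of the two partners, with C8-C1 at 2.33 Å (bond order 0.18), O5-C2 at 2.31 Å (0.16).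

Where does the transition state lie? The transition state lies at 36% of the stretch of the path in which the bonds change.

Is a place on the path a fair measure, and how far have the bond changes come at that saddle point? Judged by how far the bond changes have come at the transition state, 29% on average (under 40% early, over 60% late), the transition state is early; the per cent of the stretch says where it lies on the way, which is another measure.

How high is that saddle point? The calculation finds a barrier that comes to 15.8 kcal/mol above the complex of the two partners, in electronic energy at B3LYP-D3(BJ)/def2-SVP in the gas phase. Right beside it stands a barrier that comes to 18.2 kcal/mol above the complex of the two partners, in electronic energy at ωB97M-V/def2-TZVP//B3LYP-D3(BJ)/def2-SVP in the gas phase. The path runs in one stage.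

Return now to the same two pairs of atoms: what are the distances C8-C1 and O5-C2 on the other side of the saddle point? At 76% of the stretch of the path in which the bonds change, the electronic energy at B3LYP-D3(BJ)/def2-SVP in the gas phase is 6.4 kcal/mol below the complex of the two partners, with C8-C1 at 1.73 Å (bond order 0.84), O5-C2 at 1.86 Å (0.70). At 76% of that stretch the path is not yet at its end: the energy there lies 32.1 kcal/mol above the minimum at the product end of the path. The step comes with a reaction energy of -38.5 kcal/mol between the minima at the two ends of the path, in electronic energy at B3LYP-D3(BJ)/def2-SVP in the gas phase. With the geometries unchanged, a better level, ωB97M-V/def2-TZVP, gives this step a reaction energy of -46.5 kcal/mol.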